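Note to self: start from the drawings. There are two five-membered rings, `[O:7]=[C:2]1[O:10][C:5](c2ccc(F)cc2)=[C:3](Cl)[C:6]1=[O:4]` and `[O:7]=[C:2]1[O:10][C:5](Cl)=[C:3](Cl)[C:6]1=[O:4]`, on one shared skeleton. O10 is bonded to C2 and C5, C2 carries the carbonyl oxygen O7, C6 carries the carbonyl oxygen O4, and C3 carries a chlorine and is double-bonded to C5. The only thing that varies is the group on C5: 4-fluorophenyl in one member, chloro in the other. The variation sits directly on a reacting atom. C5 is bonded to O10 and C3, and both of those bonds change.

The step, drawn for the 4-fluorophenyl member: `Fc1ccc([C:5]2=[C:3](Cl)[C:6](=[O:4])[C:2](=[O:7])[O:10]2)cc1>>[O+:7]#[C-:2].Fc1ccc([C:5](=[O:10])[C:3](Cl)=[C:6]=[O:4])cc1`. The chloro member carries the same labels. O10-C2 breaks and C2-C6 breaks, and C2 leaves with O7 as carbon monoxide. O10-C5 rises to a double bond, C3-C5 drops to a single bond, C6-C3 rises to a double bond, and C2-O7 rises to a triple bond. What remains is `O=C=C(Cl)C(=O)c1ccc(F)cc1` from one member and `O=C=C(Cl)C(=O)Cl` from the other.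

From the structures one would expect C5 to be the hinge of the electron flow. The forecaster reasoned that C5 would carry transient cationic character in the transition state. It reasoned that the group on C5 would decide how easily that character could be borne. An aryl ring should donate well into such a centre and should conjugate with the forming ketone. A chlorine on C5 should donate weakly and should withdraw strongly. The acid chloride at the end of that path should give less help along the way. The forecaster expected the 4-fluorophenyl member to have the lower barrier. The forecaster guessed a figure for the gap from the electronic shifts it pictured at C5.

What follows is electronic energy at ωB97M-V/def2-TZVP on geometries from B3LYP-D3(BJ)/def2-SVP in the gas phase wherever nothing else is named, with each barrier counted from the reactant at its lowest located minimum. The blind forecast that the 4-fluorophenyl member would have the lower barrier does not hold: the barrier in electronic energy above the reactant at its lowest located minimum at ωB97M-V/def2-TZVP//B3LYP-D3(BJ)/def2-SVP in the gas phase for the chloro member, 22.4 kcal/mol, is lower than that for the 4-fluorophenyl member, 33.0 kcal/mol. On the size of the gap, the blind forecast of 2.5 kcal/mol for the gap by which the 4-fluorophenyl member would lie below the other, both barriers taken in electronic energy above the reactant at its lowest located minimum at ωB97M-V/def2-TZVP//B3LYP-D3(BJ)/def2-SVP in the gas phase, came out 13.1 kcal/mol too large.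

In the calculation, the barrier in electronic energy above the reactant at its lowest located minimum at ωB97M-V/def2-TZVP//B3LYP-D3(BJ)/def2-SVP in the gas phase of the chloro member lies 10.6 kcal/mol below that of the 4-fluorophenyl member. For comparison, the barrier in electronic energy above the reactant at its lowest located minimum at B3LYP-D3(BJ)/def2-SVP in the gas phase for the 4-fluorophenyl member, 35.4 kcal/mol, is higher than that for the chloro member, 21.6 kcal/mol.

Now each transition state, bond by bond. The bond orders are of Wiberg's kind, in the IAO basis and the charges are IAO charges, at B3LYP-D3(BJ)/def2-SVP. The group stands on C5, and O10 is the ring atom bonded to C5. The next bond to ask about is O10-C2, set against C2-C6. O10-C2 is further along than C2-C6 at the transition state of the 4-fluorophenyl member, and at the transition state of the chloro member, O10-C2 is further along than C2-C6. Over both breaking bonds, the mean share of their change in bond order that the two breaking bonds have made at the transition state of the chloro member, 68%, is smaller than that at the transition state of the 4-fluorophenyl member, 74%. On position along the path, the transition state is late in both members. For how evenly the bonds change, the synchronicity at the transition state of the 4-fluorophenyl member, 0.89, is larger than that at the transition state of the chloro member, 0.78.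

Then the charges, going round the atoms that lose their bonds to the leaving carbon. At the ring oxygen, the charge on O10 at the transition state of the 4-fluorophenyl member, -0.42 e, is more negative than that at the transition state of the chloro member, -0.38 e. At the carbon that keeps O4, the charge on C6 at the transition state of the 4-fluorophenyl member, 0.43 e, is more positive than that at the transition state of the chloro member, 0.40 e.

Now the end of the step, with the fragments apart: the reaction energy in electronic energy between the separate, relaxed molecules of the two sides at ωB97M-V/def2-TZVP//B3LYP-D3(BJ)/def2-SVP in the gas phase for the 4-fluorophenyl member, 20.5 kcal/mol, is higher than that for the chloro member, 6.9 kcal/mol.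

That leaves the carbon that departs as carbon monoxide. At that atom, the charge on C2 at the transition state of the 4-fluorophenyl member, 0.26 e, is more negative than that at the transition state of the chloro member, 0.32 e. Does the charge on C2 go along with the barrier here?

In this pair the lower barrier in electronic energy above the reactant at its lowest located minimum at ωB97M-V/def2-TZVP//B3LYP-D3(BJ)/def2-SVP in the gas phase goes with the more positive charge on C2 at the transition state.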